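The case under discussion is this structure: `[CH2:8]1[CH2:1][C@@H:5]([CH2:6]Nc2ncccc2NC(CC(F)(F)F)=O)[CH2:7][CH2:9][C@@:2]1([O:3]C)[c:4]1ccccc1`. Its chain begins at the trifluoromethyl end, where a methylene group links that terminus to an amide carbonyl. The amide nitrogen sits on a pyridine ring, and the adjacent ring carbon, the one bonded to the pyridine nitrogen, bears an amine nitrogen. That amine leads through the methylene carbon C6 to C5, a methine member of a saturated carbocycle. Across the ring from C5 stands C2, a quaternary carbon carrying the methoxy oxygen O3 and C4, the attachment carbon of a phenyl ring. The methylene pairs C1-C8 and C7-C9 join these substituted carbons along the flanks of the ring. The step is a cyclohexane ring leaving its chair. The moving part is the ring itself, C2-C9-C7-C5-C1-C8, and the substituents on C2 and C5 travel with it. Both energies and geometries were obtained with OrbMol v2 (a neural network potential). The drawing fixes the configuration at C2 and C5 and leaves the ring's shape open. How do the groups on C2 and C5 stand at the start? What shape does the ring reach, how deep is its pucker along the way, and what does the step cost?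

The chair is the one in which O3 on C2 is axial, C4 on C2 is equatorial and C6 on C5 is axial. The path starts from this chair, which need not be the lower one. From the chair the ring passes to a twist-boat. The ring's puckering amplitude moves from 0.57 Å through 0.59 Å in the transition state to 0.80 Å. The potential was trained to match ωB97M-V in def2-TZVPD. Energies attach to each point along this path: in the chair, at the transition state, in the twist-boat. The measure is gas-phase electronic energy, from the starting form. The chair reaches the transition state over an 11.4 kcal/mol barrier. One initial conformer lies behind the barrier. The step ends 6.7 kcal/mol above its start, and the twist-boat keeps a barrier of 4.7 kcal/mol for the way back. This is the first leg of a ring inversion; the way on to the other chair was not computed.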